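`C[C:8]#[N+:5][N-:4]c1ccccc1.c1csc([C:2]#[CH:6])c1`

Reading the drawing: a methyl group on C8, a phenyl ring on N4, a thiophene ring on C2 and a hydrogen on C6: `C[C:8]#[N+:5][N-:4]c1ccccc1.c1csc([C:2]#[CH:6])c1>>C[c:8]1[n:5][n:4](-c2ccccc2)[cH:6][c:2]1-c1cccs1`. As drawn, from left to right, this step is a 1,3-dipolar cycloaddition of a nitrile imine to an alkyne. The left side holds a nitrile imine and a terminal alkyne. In the nitrile imine the chain runs C8, N5, N4: C8 is joined to N5 by a triple bond, N5 carries the formal plus charge and N4 carries the formal minus charge. In the alkyne, C2 and C6 share the triple bond, and the thiophene ring joins C2 through the ring carbon next to its sulfur. The right side is one molecule, a pyrazole: a five-membered ring of three carbons and two neighbouring nitrogens, and its drawing carries no formal charges. Two new bonds stand in it, C8-C2 and N4-C6. C8-C2 forms between the methyl-bearing carbon of the nitrile imine and the thiophene-bearing carbon of the alkyne, which makes those two substituted carbons neighbours in the ring. N4-C6 forms between the phenyl-bearing nitrogen and the hydrogen-bearing end of the alkyne, and it closes the ring. No atom leaves its partner, and no bond is drawn as broken outright. C8-N5 is triple on the left and double in a Kekulé drawing of the ring; C2-C6 is triple on the left and double in that same drawing. A reaction energy is the difference between the separate, relaxed molecules of the two sides; the energies are electronic, in the gas phase; only the level of the energy changes: the geometries are those of B3LYP-D3(BJ)/def2-SVP. The reaction energy of this step is -106.7 kcal/mol at B3LYP-D3(BJ)/def2-SVP, -99.0 kcal/mol at B3LYP-D3(BJ)/def2-TZVP; the shift is +7.7 kcal/mol. For this class (384 counted steps), the same change of level shifts the reaction energy by +8.7 kcal/mol in the median, by +7.9 kcal/mol to +10.2 kcal/mol in eight of ten; this step, one of those counted, lies under that span. On a further step of the class, the estimate of the reaction energy at B3LYP-D3(BJ)/def2-TZVP is the value at B3LYP-D3(BJ)/def2-SVP plus 8.7 kcal/mol, give or take 1.5 kcal/mol (how far the span above reaches from its median); that margin is on the change of level alone. This step by the rule: -106.7 kcal/mol plus 8.7 kcal/mol comes to -98.0 kcal/mol; the calculation at B3LYP-D3(BJ)/def2-TZVP has -99.0 kcal/mol, 1.0 kcal/mol away, inside the margin; since the margin is the span's longer side, a step beyond the end nearer the median can still lie inside it.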